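Look at the reaction as drawn, `C[N:9]1[C:8](=[O:7])[C:3](=O)[C:4](Cl)=[C:2]1c1cccc(C(F)(F)F)c1>>C/[N:9]=[C:2](\c1cccc(C(F)(F)F)c1)[C:4](Cl)=[C:3]=O.[C-:8]#[O+:7]`, and ask what sits on the reacting atoms. N9 carries a methyl group. C2, its neighbour in the ring, carries a phenyl ring, and that phenyl ring has a trifluoromethyl group at its meta position. C4, next to C2, carries a chlorine atom. C3 carries a doubly bonded oxygen, and C8 carries O7 in the same way. C8 stands between N9 on one side and C3 on the other.

How big is the ring? Count N9, C8, C3, C4 and C2: five atoms, with a double bond between C4 and C2. That five-membered ring is the reactant, `CN1C(=O)C(=O)C(Cl)=C1c1cccc(C(F)(F)F)c1`. On the right of the arrow you find two molecules: the open chain `C/N=C(/C(Cl)=C=O)c1cccc(C(F)(F)F)c1` and carbon monoxide, `[C-]#[O+]`.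

The step drawn here, read from left to right, is a loss of carbon monoxide from a pyrrole-2,3-dione to an imidoylketene.

What has to happen to get from one side to the other? Which carbon is lost? It is C8, and it leaves with O7. You can see that C8 is tied to the rest of the ring by two bonds, N9-C8 and C8-C3, and both of them break in this step. Two bonds break and none forms.

Where does that leave the remaining atoms? N9-C2 rises to a double bond. C4-C2 drops to a single bond. C3-C4 rises to a double bond, and C3 keeps its oxygen, so C4, C3 and that oxygen stand in a row joined by two double bonds. C8-O7, drawn double in the reactant, is drawn triple in the carbon monoxide.

And the groups you began with? Each stays on its atom: the methyl group on N9, the phenyl ring on C2, the chlorine atom on C4. Read the open chain from end to end and you meet the methyl group, N9, C2 with its phenyl ring, C4 with its chlorine atom, then C3 with its oxygen.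

At B3LYP-D3(BJ)/def2-SVP in the gas phase: electronic energies, counted from the minimum at the reactant end of the path; a bond's progress is the share made of its change in Wiberg bond order between the path's two ends.

50.2 kcal/mol up to the saddle point, +42.4 kcal/mol from end to end of the path.

The saddle point in numbers: N9-C8 2.16 Å (bond order 0.26) and C8-C3 2.30 Å (bond order 0.22).

The 227 steps of its class, computed alike, have a median of 74% for how far the two breaking bonds have come at the saddle point, and eight of ten lie between 71% and 77%; here it is 77% on the mean: this step lies at the upper edge of that span, within a point of its end.

Cut in two at their median reaction energy, +38.0 kcal/mol, these steps part so: the less uphill half has its saddle points at a median of 73%, the other half at 76%: in this class the bonds have come less far at the saddle points of the less uphill steps; this step is of the more uphill half.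

Its class beside two others computed alike, in the order of their median reaction energies; each gives that median and the median of how far the bonds have come at the saddle points: a diimide reduction of an alkene, 231 steps: -71.4 kcal/mol, 21%; a Chapman rearrangement, 144 steps: -18.8 kcal/mol, 46%; this step's class, 227 steps: +38.0 kcal/mol, 74%.

In this step's class the bonds have come within 3 points of the class's median in eight of ten or more of the steps: so much to allow for on a next step of the class; less far the less uphill that next step is. On the same geometries the more reliable ωB97M-V/def2-TZVP gives this step a reaction energy of +33.5 kcal/mol. At ωB97M-V/def2-TZVP the median reaction energy for this step's class would be about +29 kcal/mol in place of +38.0 kcal/mol.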